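`C[N-:9][N+:8]#[C:4]c1ccc(F)cc1.CCO[C:5]#[CH:3]`

Both reactions start from the same molecule, `C[N-:9][N+:8]#[C:4]c1ccc(F)cc1`, and both end in a ring of the same kind. In that molecule C4 carries the fluorophenyl group, N9 carries the methyl group, and N8 stands between them. The other molecule in each case has a triple bond with a hydrogen on its end carbon, C3. The ethoxy member is drawn in full as `C[N-:9][N+:8]#[C:4]c1ccc(F)cc1.CCO[C:5]#[CH:3]>>CCO[c:5]1[n:9](C)[n:8][c:4](-c2ccc(F)cc2)[cH:3]1`. C4-C3 forms, N9-C5 forms, and a ring of five atoms closes: N9, N8, C4, C3 and C5. The 2-thienyl member takes `C#Cc1cccs1` in place of `C#COCC`, and its product is `Cn1nc(-c2ccc(F)cc2)cc1-c1cccs1`.

What exactly has been changed? The group on C5, and nothing else. In the ethoxy member an oxygen joins that group to C5; in the 2-thienyl member a carbon of the sulfur-containing ring does. C5 is itself one end of a new bond, N9-C5, and it sits next to C3, one end of the other new bond. Two things are open. Does the group shift the barrier at all, and in which direction? And does it touch the bond at its own carbon, or the bond one atom away, or neither?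

Any number here needs its reference: barriers are counted from the separated molecules; unless something else is named they are given in electronic energy, in the gas phase, at ωB97M-V/def2-TZVP//B3LYP-D3(BJ)/def2-SVP. In the calculation, from the 2-thienyl member to the ethoxy member the barrier in electronic energy above the separated molecules at ωB97M-V/def2-TZVP//B3LYP-D3(BJ)/def2-SVP in the gas phase goes up by 2.0 kcal/mol, from 6.7 kcal/mol to 8.7 kcal/mol.

A difference in barriers does not yet say where it comes from. That takes a look at each transition state, and for this purpose by bond order is meant the Wiberg bond order in the IAO basis, at B3LYP-D3(BJ)/def2-SVP. Where on the path does each saddle point stand? By the computed geometries, the transition state is early in both members.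

The group sits on C5, and the bond to ask about is N9-C5: does it stand at another distance in the two members, or has it made another share of its change? The next question concerns C4-C3, one atom away from the group, and the same two measures apply. Side by side, the two members are about the same in the C4-C3 distance, the N9-C5 distance, the share of its change in bond order that C4-C3 has made and the share of its change in bond order that N9-C5 has made, all at the transition state.

Where does each step end? As drawn, the two products differ in the group on C5 alone. For the end of the step, the reaction energy in electronic energy between the separate, relaxed molecules of the two sides at ωB97M-V/def2-TZVP//B3LYP-D3(BJ)/def2-SVP in the gas phase for the 2-thienyl member, -114.2 kcal/mol, is higher than that for the ethoxy member, -122.9 kcal/mol.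

One check remains: how far does the effect on the barrier hang on the method? For comparison, the barrier in electronic energy above the separated molecules at B3LYP-D3(BJ)/def2-SVP in the gas phase for the ethoxy member, 3.8 kcal/mol, is higher than that for the 2-thienyl member, 2.3 kcal/mol.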